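Start with the groups around the reacting atoms, in the reaction as drawn: `C[N+:9](C)([O-:3])[CH2:2][C:4]#[C:1]c1ccccc1>>C[N:9](C)[O:3][C:1](c1ccccc1)=[C:4]=[CH2:2]`. The step drawn here, read from left to right, is a [2,3] shift of propargylamine N-oxides to O-allenyl hydroxylamines.

What do you find on the left? N9 carries two methyl groups and a formal positive charge, and it is bonded to O3, which carries the formal negative charge. N9 is also bonded to the methylene carbon C2. C2 is bonded to C4, one end of a carbon-carbon triple bond, and the other end of that triple bond, C1, bears the phenyl ring. Which bonds are drawn as forming and breaking? C1-O3 forms and C2-N9 breaks. What is new on the right? C4-C2 rises to a double bond, and C1-C4, drawn triple in the reactant, is drawn double in the product, which gives an allene with C4 at its centre. C1 now bears the phenyl ring and O3, C2 is a terminal methylene, and O3 links C1 to N9, with no formal charge on either O3 or N9.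

On geometries from B3LYP-D3(BJ)/def2-SVP throughout: electronic energies in the gas phase, with barriers from the reactant at its lowest located minimum. This step's barrier is 14.5 kcal/mol at B3LYP/def2-SVP and 13.2 kcal/mol at B3LYP-D3(BJ)/def2-SVP: it moves by -1.3 kcal/mol. Computed alike, 36 steps of its class show a median move of 0.0 kcal/mol; between -1.3 kcal/mol and +0.3 kcal/mol fall eight of ten moves: this step lies at the lower edge of that span. The class's median move, 0.0 kcal/mol, is slight, and the allowance is what counts; take what B3LYP/def2-SVP gives for the barrier of a next step computed alike, add the class's median, and the result estimates the B3LYP-D3(BJ)/def2-SVP barrier within an allowance of 1.3 kcal/mol: it held in eight of ten or more of these steps. This step itself: 14.5 kcal/mol at B3LYP/def2-SVP against 13.2 kcal/mol at B3LYP-D3(BJ)/def2-SVP, 1.3 kcal/mol apart; with the median added 14.5 kcal/mol, 1.3 kcal/mol apart: within the allowance. This step is one of the 36 steps counted. With the geometries unchanged, a better level, ωB97M-V/def2-TZVP, gives this step a barrier of 23.1 kcal/mol.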